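We start where the forecaster started, with the structures alone on the board: `C[C:7](N)=[CH2:6].[H]/[N:1]=[C:9](/N)[CH3:3]>>C[C:7](N)([NH:1][C:9](N)=[CH2:3])[CH3:6]`. Partner A is `[H]/[N:1]=[C:9](\[CH3:3])N`, which bears N1, C3, H3 and C9, and partner B is `[CH2:6]=[C:7](C)N`, which bears C6 and C7. The forecaster thought at once of an ene-type transfer, with partner A as the ene component and partner B as the enophile. Let us read the drawing with it. Partner A carries H3 on C3, and C3 stands next to C9, which bears the double bond to N1. Partner B has its double bond between C6 and C7, and C7 also bears an amino group and a methyl group. The forecaster reasoned that C3-H3 would break and C6-H3 would form in one motion, that C9-C3 would rise to a double bond, and that N1 would close onto C7. It pictured a ring of six atoms at the transition state: H3, C3, C9, N1, C7 and C6.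

How high should that climb be? The forecaster thought the groups would give no great help. It judged that C6 would accept H3 readily and that C7 would take the lone pair of N1 poorly. It reasoned that partner A would be electron-rich as well and that no polar push-pull would ease the climb. It expected C7 to end up as a tetrahedral carbon with two nitrogens and two methyl groups, and it thought the product would gain no strong stabilisation. The forecaster concluded that the barrier should stand toward the top of the range for unactivated thermal ene processes. For the lengths, the forecaster reasoned that H3 would sit roughly midway between C3 and C6, with the breaking bond slightly shorter than the forming one. A roughly symmetric transfer and a moderately exothermic or near-thermoneutral change should place the transition state centrally on the path.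

Now we turn to the calculation. Energies are given in electronic energy at ωB97M-V/def2-TZVP//B3LYP-D3(BJ)/def2-SVP in the gas phase, unless something else is named, and a barrier is counted from the separated molecules. The optimised structure has a single imaginary frequency of 710i cm-1, and the path has a single stage. We look at the frontier orbitals of the two partners. The gap from the HOMO of partner B to the LUMO of partner A at B3LYP-D3(BJ)/def2-SVP, 6.4 eV, is smaller than the gap from the HOMO of partner A to the LUMO of partner B at B3LYP-D3(BJ)/def2-SVP, 7.4 eV. Next we ask what each partner pays on the way up. The 56.9 kcal/mol of electronic energy to distort partner A, the 13.8 kcal/mol of electronic energy to distort partner B and the electronic interaction energy of -41.3 kcal/mol between them add up to the barrier of 29.4 kcal/mol in electronic energy above the separated molecules at B3LYP-D3(BJ)/def2-SVP in the gas phase. Now the height of the climb itself. In the calculation, keeping the structures of the saddle point and of the minima on both sides as B3LYP-D3(BJ)/def2-SVP gave them, the barrier in electronic energy above the separated molecules in the gas phase is 29.4 kcal/mol at B3LYP-D3(BJ)/def2-SVP, 38.7 kcal/mol at M06-2X/def2-TZVP and 38.8 kcal/mol at ωB97M-V/def2-TZVP. The blind forecast of 37.0 kcal/mol for the barrier in electronic energy above the separated molecules at ωB97M-V/def2-TZVP//B3LYP-D3(BJ)/def2-SVP in the gas phase was 1.8 kcal/mol too low, which counts as a hit.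

Back on the board, we follow the hydrogen in transit. Our next bond is C6-H3. The computed path has C6-H3 measuring 1.10 Å at the product end of the path and C6-H3 measuring 1.26 Å at the transition state. The forecast of 1.40 Å for C6-H3 was 0.14 Å too long. The bond that breaks is C3-H3. Along the path we read C3-H3 measuring 1.10 Å at the reactant end of the path and C3-H3 measuring 1.62 Å at the transition state. The forecast of 1.35 Å for C3-H3 was 0.27 Å too short. That leaves C7-N1, with C7-N1 measuring 1.50 Å at the product end of the path and C7-N1 measuring 2.43 Å at the transition state.

How far has each bond come? By bond order is meant the Wiberg bond order in the IAO basis, at B3LYP-D3(BJ)/def2-SVP. The bond order of C6-H3 at the transition state, 0.62, is larger than that of C7-N1, 0.21. Then come the three bonds whose order shifts, where we read a C9-C3 bond order of 1.30 at the transition state, an N1-C9 bond order of 1.51 and a C7-C6 bond order of 1.25. The motion over the top is next: of the stretching of the three forming and breaking bonds in the imaginary mode, C3-H3 makes up 59%, and of the stretching of the three forming and breaking bonds in the imaginary mode, C6-H3 makes up 38%. Along the path C3-H3 and C6-H3 change together, and along the path C3-H3 changes before C7-N1. Counting progress bond by bond, C6-H3 has covered 64% of the way to its product bond order at the transition state, and C3-H3 has covered 69% of the way to its product bond order. C7-N1 has covered 23% of the way to its product bond order. The three forming and breaking bonds have made 52% of their change in bond order on average. The blind forecast that the transition state would be central holds: the transition state is central.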